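`COc1ccccc1[C:9]#[N+:6][N-:5][C:2](C)=[CH2:3]>>COc1ccccc1[C:9]1=[N:6][N:5]=[C:2](C)[CH2:3]1`

`C[C:2](=[CH2:3])[N-:5][N+:6]#[C:9]c1cccc(F)c1>>C[C:2]1=[N:5][N:6]=[C:9](c2cccc(F)c2)[CH2:3]1`

The two reactions drawn here belong to one class: read from left to right, each is a 1,5-electrocyclisation of an N-vinyl nitrile imine.

Both reactions share the same reacting chain of five atoms: C9, N6, N5, C2 and C3. C9 is triply bonded to N6, which carries the formal positive charge; N5, bonded to N6, carries the formal negative charge; and N5 is bonded to C2, which bears a methyl group and a double bond to the methylene carbon C3. In both reactions one bond forms, C9-C3, which joins the two ends of the chain, and no bond breaks as drawn. C9-N6 changes from a triple to a double bond, N5-C2 rises to a double bond, and C2-C3 drops to a single bond. The one change lies in the aryl group on C9, an atom that gains a bond in the reaction. In the 2-methoxyphenyl member this is a benzene ring with a methoxy group on the ring carbon next to the one bonded to C9. In the 3-fluorophenyl member the ring has a fluorine atom two positions from that carbon. The products are neutral five-membered rings of C9, N6, N5, C2 and C3, with C3 as a ring methylene between C9, which keeps the aryl group, and C2, which keeps the methyl group.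

The energies in both media rest on the geometries optimised in the gas phase; which barrier is the lower is said only for gaps over 1.0 kcal/mol; all barriers here are electronic energies from one level, B3LYP-D3(BJ)/def2-SVP; for either member a barrier is the height above the reactant at its lowest located minimum.

In the gas phase the barrier is 19.5 kcal/mol for the 2-methoxyphenyl member and 17.2 kcal/mol for the 3-fluorophenyl member; between the two lies a gap of 2.3 kcal/mol, the 3-fluorophenyl member being the lower.

In a conductor-like polarizable continuum model of acetonitrile one finds a barrier of 17.6 kcal/mol for the 2-methoxyphenyl member and of 16.6 kcal/mol for the 3-fluorophenyl member: the two lie 1.0 kcal/mol apart, too close to call.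

From the gas phase to the conductor-like model of acetonitrile the 2-methoxyphenyl member's barrier moves by -1.9 kcal/mol and the 3-fluorophenyl member's by -0.6 kcal/mol; taken as the 3-fluorophenyl member's barrier less the 2-methoxyphenyl member's, the gap is -2.3 kcal/mol in the gas phase and -1.0 kcal/mol in the conductor-like model of acetonitrile, a move of 1.3 kcal/mol.

Over 86 counted pairs, made of 59 reactions of this class, the sizes of the moves have these medians: 0.5 kcal/mol for a barrier, 0.4 kcal/mol for a gap; for eight of ten gaps the move is 0.7 kcal/mol or less; where the gap is called in the gas phase, in 41 pairs, the order holds in the conductor-like model of acetonitrile in 29, turns in none and is too close to call in 12; the count takes in this pair too.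

With a further pair of the class in view, what the gap is in the gas phase serves as the estimate in the conductor-like model of acetonitrile, and eight of ten stay within 0.7 kcal/mol of that; a barrier by itself moves by 0.5 kcal/mol in the median, more than a gap (0.4 kcal/mol) but less than twice as far; the 0.7 kcal/mol comes from the spread of the gaps' moves and says nothing of the error of the continuum model.

With 1.3 kcal/mol, the move of this pair's gap lies beyond the allowance of 0.7 kcal/mol; the order of the two is called in the gas phase and too close to call in the conductor-like model of acetonitrile.

How often such an estimate holds was counted on some computed cases of the class; for further cases it may hold less often.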